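`O=c1o[cH:6][cH:2][cH:1][cH:8]1.C1CC1[CH:5]=[CH2:9]>>O=C1O[C@H:6]2[CH:2]=[CH:1][C@@H:8]1[CH2:9][C@H:5]2C1CC1`

`O=c1o[cH:6][cH:2][cH:1][cH:8]1.N#Cc1ccc([CH:5]=[CH2:9])cc1>>N#Cc1ccc([C@@H:5]2[C@@H:6]3OC(=O)[C@@H:8]([CH:1]=[CH:2]3)[CH2:9]2)cc1`

Taken from left to right as drawn, each of the two reactions is a Diels-Alder reaction of a 2-pyrone with an alkene.

One change between the two reactions: the group on C5 of the alkene, a cyclopropyl ring in the cyclopropyl member, a benzene ring carrying a cyano group in the 4-cyanophenyl member. Left-hand side, in both members: two separate molecules. One is the pyrone, a six-membered ring of the ring oxygen, the carbonyl carbon and the run C6, C2, C1, C8, with C6 on the ring oxygen and C8 on the carbonyl carbon. The other is the alkene, with a double bond between C5 and the bare methylene end C9. Right-hand side: one bicyclic molecule. It has two bonds that the left-hand side lacks, C8-C9 and C6-C5, and these tie the two alkene carbons to the two ends of the pyrone's carbon run. Reading round the product gives C6, C2, C1, C8, C9, C5 and back to C6. That new ring has six atoms, bridged by the carbonyl carbon and the ring oxygen. Nothing breaks outright as drawn; three double bonds are gone. C2-C6, C8-C1 and C9-C5 each drop to a single bond, and C1-C2 rises to a double bond. The changed group sits on C5 itself, an atom whose bonds change: on the left it is on an alkene carbon, on the right on a ring carbon bonded to C6 and C9. In the 4-cyanophenyl member the cyano group stands on the benzene ring carbon opposite the one bonded to C5.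

What is compared throughout is the reaction energy at B3LYP-D3(BJ)/def2-SVP in the gas phase; right-hand side less left-hand side, taken between the separate, relaxed molecules of the two sides: that is either member's reaction energy; lower means further towards the negative; at 1.0 kcal/mol or less apart, two reaction energies are too close to call; reactants and products keep the structures optimised at B3LYP-D3(BJ)/def2-SVP, where their harmonic frequencies are computed as well; each free energy is that of ideal gases at 1 atm and 298.15 K; both reactions join two molecules into one; the entropy lost with the free motion of two molecules enters only the free energy, with a plus sign.

In electronic energy the reaction energy of the cyclopropyl member is -25.5 kcal/mol and that of the 4-cyanophenyl member -22.9 kcal/mol: the cyclopropyl member is lower in reaction energy by 2.6 kcal/mol.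

Taken in free energy, the reaction energy is -7.0 kcal/mol in the cyclopropyl member's case and -4.2 kcal/mol in the 4-cyanophenyl member's: a difference of 2.8 kcal/mol, and the cyclopropyl member lies lower.

The difference, the 4-cyanophenyl member's reaction energy less the cyclopropyl member's, is what a formal exchange would cost or give: the 4-cyanophenyl member's reaction forwards together with the cyclopropyl member's backwards.

On going from electronic energy to free energy the reaction energy of the cyclopropyl member shifts by +18.5 kcal/mol, the one of the 4-cyanophenyl member by +18.7 kcal/mol; the difference reads +2.6 kcal/mol in electronic energy and +2.8 kcal/mol in free energy and so changes by 0.2 kcal/mol.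

For 168 counted pairs from 123 reactions of the class, the median sizes are 18.7 kcal/mol for the shift of a reaction energy and 0.3 kcal/mol for the change of a difference; in eight pairs out of ten the change stays at 0.7 kcal/mol or less; for the 118 pairs that can be ranked in electronic energy, the ranking in free energy is the same in 105, reversed in none and too close to call in 13; this pair was itself counted for the class.

If a further pair from the class is to be judged, the difference in electronic energy serves as the estimate in free energy, to within 0.7 kcal/mol eight times out of ten; the ranking is kept in 105 of 118 ranked pairs; one reaction energy alone shifts by 18.7 kcal/mol in the median, at least double the 0.3 kcal/mol of a difference; the accuracy of the harmonic treatment is not what these counts test.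

In this pair the difference changes by 0.2 kcal/mol, within the rule's 0.7 kcal/mol; the cyclopropyl member stays the lower member, in electronic energy and in free energy.

How often such an estimate holds was counted on some computed cases of the class; for further cases it may hold less often.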